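Study notes, one step, drawn with its labels: `[H]/[N:1]=[N+:6](\[NH-:3])[C:8](=O)O>>[H]/[N:1]=[N:6]\[NH:3][C:8](=O)O`. Start with what sits on the reacting atoms. In the reactant N6 is the hub: it carries N1, N3 and the carboxyl carbon C8, and it bears the formal plus charge. N1 is joined to N6 by a double bond and carries one hydrogen. N3 is a terminal nitrogen with one hydrogen and the formal minus charge. C8 belongs to a carboxyl group, with a carbonyl oxygen and a hydroxyl group on it; neither oxygen is among the labelled reacting atoms. Steps of two public data sets, computed anew, with the same pattern of forming, breaking and order-changing bonds between the same elements make up its class.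

Reading across the arrow, the change in connectivity is all at C8. C8-N6 breaks and N3-C8 forms, and the carboxyl group passes from N6 to N3 in this one step. The two nitrogens involved are already bonded to each other in the reactant, and N3-N6 is drawn single on both sides of the arrow, N6-N1 double on both sides. No hydrogen changes its atom: the one on N1 and the one on N3 stay put, as does the hydroxyl hydrogen of the carboxyl group. At the saddle point N3, N6 and C8 form a ring of three atoms, with N6-N1 outside that ring. What is new in the product is the N3-C8 bond: the molecule is a neutral open chain of three nitrogens, N3 bears the carboxyl group beside its hydrogen, N6 bears nothing but its two nitrogen neighbours, and the formal charges of the reactant are gone.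

Counted from the minimum at the reactant end of the path: electronic energies, gas phase, geometries from B3LYP-D3(BJ)/def2-SVP throughout. At B3LYP/def2-SVP this step's barrier is 41.1 kcal/mol, at B3LYP-D3(BJ)/def2-SVP 41.5 kcal/mol: a move by +0.4 kcal/mol. For that change the class's median is +0.3 kcal/mol over 59 steps computed alike; eight of ten lie between -0.6 kcal/mol and +0.7 kcal/mol; this step lies inside that span. A small median move, +0.3 kcal/mol: what counts on a next step of this class computed alike is the allowance, 0.9 kcal/mol around the barrier at B3LYP/def2-SVP with the median added: it held in eight of ten or more of these steps. For this step too the sum came within the allowance: 41.4 kcal/mol, 0.1 kcal/mol from its barrier at B3LYP-D3(BJ)/def2-SVP; taken as it is, the barrier at B3LYP/def2-SVP misses that at B3LYP-D3(BJ)/def2-SVP by 0.4 kcal/mol; this step is itself among the 59 steps counted.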